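The forecaster saw the two structures, the bonds that change, the level and the medium, and it saw no computed number. The step on the page is `CC[C:4](/[CH:8]=[CH:5]\C)=[O:9].C[CH:7]=[CH2:2]>>CC[C:4]1=[CH:8][C@@H:5](C)[C@@H:7](C)[CH2:2][O:9]1`. As drawn, from left to right, this step is a hetero-Diels-Alder reaction of a heterodiene with an alkene. Partner A is `C/[CH:5]=[CH:8]\[C:4](=[O:9])CC`, which bears C4, C5, C8 and O9, and partner B is `[CH2:2]=[CH:7]C`, which bears C2 and C7. Reading the drawing, C5 and C7 each carry a methyl group, C2 is the unsubstituted end of the alkene, and C4 carries an ethyl group. Two bonds form, C5-C7 and O9-C2, and a ring of six atoms closes through O9. In that ring C8-C4 rises to a double bond, while C5-C8 and C4-O9 each drop to a single bond. C7-C2 drops to a single bond as well.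

The forecaster judged the ketone to be without strong activation and the alkene to be a plain one. It reasoned that a carbon-carbon bond between two methyl-bearing carbons would raise the barrier. It judged the pairing of C2 with O9 and of C7 with C5 to be the less natural one electronically. The forecaster reasoned that this pairing would push the barrier up further. The forecaster argued that an advance of C5-C7 would leave partial positive charge on the unsubstituted C2, while an advance of O9-C2 would leave it on the methyl-bearing C7. It concluded that these opposing tendencies would keep the two bonds partly formed to a similar degree, with only a slight lead for the carbon-carbon bond. The forecaster pictured the transition state as central.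

Now the optimised saddle point. The new carbon-carbon bond there shows a C5-C7 distance of 2.09 Å at the transition state. The forecast of 2.20 Å for C5-C7 is 0.11 Å longer than the calculated value and counts as a hit. On the oxygen side the structure has an O9-C2 distance of 2.10 Å. The forecast of 2.30 Å for O9-C2 is 0.20 Å longer than the calculated value. The finished ring has a C5-C7 distance of 1.55 Å at the product end of the path and an O9-C2 distance of 1.42 Å.

Distance is one yardstick, and bond order is another. For that second yardstick, the bond orders are of Wiberg's kind, in the IAO basis and the charges are IAO charges, at B3LYP-D3(BJ)/def2-SVP. The saddle point carries C5-C7 with a bond order of 0.44 at the transition state and O9-C2 with a bond order of 0.34. C5-C7 stands at 45% of its change in bond order, and O9-C2 stands at 36% of its change in bond order. Within the four atoms of partner A, the structure has C8-C4 with a bond order of 1.38, C5-C8 with a bond order of 1.36 and C4-O9 with a bond order of 1.45. The old double bond of partner B stands as C7-C2 with a bond order of 1.45. The two forming bonds have made 41% of their change in bond order on average, with a synchronicity of 0.89 at the transition state. The blind forecast that the transition state would be central holds: the saddle point is central. Along the way, the path has a single stage.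

Next comes the traffic between the two molecules. The gap from the HOMO of partner B to the LUMO of partner A at B3LYP-D3(BJ)/def2-SVP, 5.5 eV, is smaller than the gap from the HOMO of partner A to the LUMO of partner B at B3LYP-D3(BJ)/def2-SVP, 7.1 eV. Partner B has given up 0.15 e of charge at the transition state, and partner A has taken up 0.15 e of charge at the transition state.

Energy is the last question. For the energies, unless something else is named, barriers are counted from the separated molecules and given in enthalpy, in the gas phase, at PBE0-D3(BJ)/def2-TZVP//B3LYP-D3(BJ)/def2-SVP. The transition state computed for this step is the exo one. Bending the first molecule into its saddle-point shape costs an electronic distortion energy of partner A of 24.8 kcal/mol at B3LYP-D3(BJ)/def2-SVP in the gas phase. The second molecule pays an electronic distortion energy of partner B of 13.5 kcal/mol at B3LYP-D3(BJ)/def2-SVP in the gas phase. Once bent, the two meet with an electronic interaction energy of -11.4 kcal/mol between the two distorted partners at the transition state at B3LYP-D3(BJ)/def2-SVP in the gas phase. The step as a whole comes out with a reaction energy of -27.1 kcal/mol at PBE0-D3(BJ)/def2-TZVP//B3LYP-D3(BJ)/def2-SVP in the gas phase, in enthalpy, between the separate, relaxed molecules of the two sides. One figure for the climb is a barrier of 27.0 kcal/mol at B3LYP-D3(BJ)/def2-SVP in the gas phase, in electronic energy, above the separated molecules. The figure a chemist plans around is a barrier of 28.9 kcal/mol at PBE0-D3(BJ)/def2-TZVP//B3LYP-D3(BJ)/def2-SVP in the gas phase, in enthalpy, above the separated molecules. The blind forecast of 31.0 kcal/mol for the barrier in enthalpy above the separated molecules at PBE0-D3(BJ)/def2-TZVP//B3LYP-D3(BJ)/def2-SVP in the gas phase lies 2.1 kcal/mol over the calculated value.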